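Which bonds change in `C[C:5]([CH3:4])=[CH:6][CH-:3][N+:10]#[C:2]c1ccncc1>>C[C:5](=[CH2:4])/[CH:6]=[CH:3]\[N:10]=[CH:2]\c1ccncc1`, between which atoms, and what barrier does the step carry?

C2, the carbon that takes up the hydrogen, carries a pyridine ring joined through the ring carbon opposite the ring nitrogen, and it is triply bonded to N10, which bears the positive formal charge; C4 is the carbon of one of the two methyl groups on C5. The step drawn here, read from left to right, is a [1,6] shift of hydrogen from a methyl group, cis to the dipole on the far carbon of the vinyl group, to the nitrile carbon of a C-vinyl nitrile ylide, giving a 2-azatriene.

The reactant is an open chain: C5 is doubly bonded to C6, C6 is joined to C3, which bears one hydrogen and the negative formal charge, and C3 is joined to N10. H4 passes from C4 to C2: the H4-C4 bond breaks and the H4-C2 bond forms. C4 becomes a methylene end, and C4-C5 rises to a double bond. C5-C6 drops to a single bond, and C6-C3 rises to a double bond, drawn with C5 and N10 cis. The triple bond at N10 is a double bond in the product, where C2 bears the former H4, the pyridine ring and N10, with C3 and the pyridine ring drawn trans across that bond. The product carries no formal charge.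

The geometries are those optimised in the gas phase, and a solvent model enters by single-point energies on them; one level serves throughout, B3LYP-D3(BJ)/def2-SVP, and the energies are electronic; each barrier stands above the reactant at its lowest located minimum. For this step the calculation gives a barrier of 14.2 kcal/mol in a conductor-like polarizable continuum model of acetonitrile and of 14.6 kcal/mol in the SMD (solvation model based on density) continuum model of acetonitrile, and the shift is +0.4 kcal/mol. In the class as counted, 166 steps, the shift of the barrier has +0.6 kcal/mol as its median and +0.5 kcal/mol to +0.8 kcal/mol as the span of eight in ten; this step belongs to those counted and lies below that span. As for a further step of this class, add 0.6 kcal/mol to its barrier in the conductor-like model of acetonitrile to estimate the one in the SMD model of acetonitrile; the margin that goes with the estimate is 0.2 kcal/mol, the span's greatest distance from the median; the margin takes up the spread of the shift: how near a continuum model comes to a real solvent is another matter. With this step's own numbers the rule reads 14.2 kcal/mol plus 0.6 kcal/mol, or 14.8 kcal/mol; in the SMD model of acetonitrile the calculation finds 14.6 kcal/mol; the two lie 0.2 kcal/mol apart, inside the margin; without the 0.6 kcal/mol of the rule the gap is 0.4 kcal/mol; the margin goes by the span's longer side, so a step past the end that lies nearer the median may still be inside it.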